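`[CH:4]#[N+:1][S-:2].C[C:5](C)=[CH:8]C=O>>C[C:5]1(C)[CH:4]=[N:1][S:2][C@@H:8]1C=O`

`[CH:4]#[N+:1][S-:2].C[C:5](C)=[CH:8]c1c(F)c(F)c(F)c(F)c1F>>C[C:5]1(C)[CH:4]=[N:1][S:2][C@@H:8]1c1c(F)c(F)c(F)c(F)c1F`

The two reactions shown share their class: either one, taken from left to right as drawn, is a 1,3-dipolar cycloaddition of a nitrile sulfide to an alkene.

The formyl member and the pentafluorophenyl member differ in one group, the one on C8: a formyl group in the formyl member, a pentafluorophenyl ring in the pentafluorophenyl member. On the left-hand side of each reaction stand two molecules. One is the same nitrile sulfide in both, a chain of C4, N1 and S2, with a hydrogen on C4, a triple bond C4-N1, a positive formal charge on N1 and a negative one on S2. The other is an alkene whose double bond C5-C8 has two methyl groups on C5, and a hydrogen and the changed group on C8. On the right-hand side of each reaction stands one molecule with a five-membered ring and no formal charges. The ring runs C5, C4, N1, S2, C8 and back to C5. Two bonds are new on the right-hand side: C4-C5 forms and S2-C8 forms. C5-C8 drops to a single bond, and C4-N1, triple on the left-hand side, is a double bond on the right-hand side. No bond between two atoms is gone altogether. The changed group sits on C8 on both sides of each reaction, so it stands directly on an atom whose bonds change: on the left-hand side on a carbon of the double bond, on the right-hand side on the ring carbon that carries the new S2-C8 bond.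

A reaction energy is, for both members, the difference between the separate, relaxed molecules of the two sides, left-hand side subtracted from right-hand side; lower means more negative or less positive, and a lower member is named only where the two differ by more than 1.0 kcal/mol; gas phase and electronic energy are common to the four reaction energies; the four numbers rest on the structures optimised at B3LYP-D3(BJ)/def2-SVP.

At B3LYP-D3(BJ)/def2-SVP the formyl member shows a reaction energy of -39.1 kcal/mol, the pentafluorophenyl member one of -42.0 kcal/mol, so that the pentafluorophenyl member lies 2.9 kcal/mol lower.

The formyl member's reaction energy at ωB97M-V/def2-TZVP amounts to -49.1 kcal/mol, the pentafluorophenyl member's to -49.0 kcal/mol; neither is named as the lower, since 0.1 kcal/mol is too close to call.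

Run the pentafluorophenyl member's reaction forwards and the formyl member's backwards, on paper: the energy of that exchange is the pentafluorophenyl member's reaction energy less the formyl member's.

From B3LYP-D3(BJ)/def2-SVP to ωB97M-V/def2-TZVP, -10.0 kcal/mol is the shift of the formyl member's reaction energy and -7.0 kcal/mol that of the pentafluorophenyl member's; that takes the difference from -2.9 kcal/mol to +0.1 kcal/mol: a change of 3.0 kcal/mol.

For this class the count runs over 1,131 pairs, which draw on 621 reactions: a reaction energy shifts by 7.4 kcal/mol in the median, a difference by 0.5 kcal/mol (sizes only); eight in ten differences change by 1.1 kcal/mol at most; for the 879 pairs that can be ranked at B3LYP-D3(BJ)/def2-SVP, the ranking at ωB97M-V/def2-TZVP is the same in 798, reversed in none and too close to call in 81; that count includes this pair.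

For one more pair from the class, no correction is applied: the difference at B3LYP-D3(BJ)/def2-SVP is taken over at ωB97M-V/def2-TZVP, and eight times out of ten that misses by 1.1 kcal/mol or less; the ranking is kept in 798 of 879 ranked pairs; for a single reaction energy the median shift is 7.4 kcal/mol, two times the difference's 0.5 kcal/mol or more; agreement between the two settings is counted; the accuracy of either level is a separate matter.

In this pair the difference changes by 3.0 kcal/mol, outside the rule's 1.1 kcal/mol; at B3LYP-D3(BJ)/def2-SVP the lower reaction energy belongs to the pentafluorophenyl member; at ωB97M-V/def2-TZVP the call is too close.

How often such an estimate holds was counted on some computed cases of the class; for further cases it may hold less often.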